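Start with what is drawn. The diene `[CH2:9]=[CH:1][CH:3]=[CH2:2]` is bare: C9 and C2 are unsubstituted methylene ends, C1 and C3 the inner carbons. The partner `[CH2:4]=[CH:5]C(=O)OCC#N` has its alkene between C4 and C5. C4 is a plain methylene end, and C5 carries the ester group, whose oxygen bears a methylene with a cyano group on it. C9-C4 forms and C2-C5 forms, which closes the six-membered carbocycle of `N#CCOC(=O)[C@@H:5]1[CH2:2][CH:3]=[CH:1][CH2:9][CH2:4]1`. C1-C3 rises to a double bond, while C9-C1, C3-C2 and C4-C5 each become single bonds. At the saddle point studied, the reacting atoms form a ring of six atoms, in the exo shape, with the ester carbonyl group s-cis to the C4-C5 double bond.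

How high is the climb? The forecaster reasoned that the ester group should ease the addition by polarising the alkene. It thought that the cyanomethyl group would pull the same way, though only weakly. The forecaster judged that the exo shape should cost a small penalty and that the s-cis ester would cost nothing extra. For the reaction energy, the forecaster argued that trading two pi bonds for two sigma bonds in an unstressed ring should release much energy. It reasoned that the lost conjugation of ester and alkene would trim that gain.

Now a convention is needed: barriers are counted from the separated molecules; unless something else is named they are given in electronic energy, in the gas phase, at ωB97M-V/def2-TZVP//B3LYP-D3(BJ)/def2-SVP. For this saddle point the calculation finds a barrier of 15.8 kcal/mol in electronic energy above the separated molecules at ωB97M-V/def2-TZVP//B3LYP-D3(BJ)/def2-SVP in the gas phase. Concerning that height, the blind forecast of 19.0 kcal/mol for the barrier in electronic energy above the separated molecules at ωB97M-V/def2-TZVP//B3LYP-D3(BJ)/def2-SVP in the gas phase was 3.2 kcal/mol too high. The ring closure ends with a reaction energy in electronic energy between the separate, relaxed molecules of the two sides at ωB97M-V/def2-TZVP//B3LYP-D3(BJ)/def2-SVP in the gas phase that comes to -47.2 kcal/mol. The blind forecast of -40.0 kcal/mol for the reaction energy in electronic energy between the separate, relaxed molecules of the two sides at ωB97M-V/def2-TZVP//B3LYP-D3(BJ)/def2-SVP in the gas phase was 7.2 kcal/mol too high.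

The same saddle point carries other numbers when only the level is changed: keeping the structures of the saddle point and of the minima on both sides as B3LYP-D3(BJ)/def2-SVP gave them, the barrier in electronic energy above the separated molecules in the gas phase is 9.0 kcal/mol at B3LYP-D3(BJ)/def2-SVP, 8.2 kcal/mol at B3LYP-D3(BJ)/6-31G(d), 9.3 kcal/mol at PBE0-D3(BJ)/def2-TZVP, 13.1 kcal/mol at ωB97X-D/def2-SVP and 15.8 kcal/mol at ωB97M-V/def2-TZVP. Each can be set against the level of the geometry itself. With the other small basis, going from B3LYP-D3(BJ)/def2-SVP to B3LYP-D3(BJ)/6-31G(d)//B3LYP-D3(BJ)/def2-SVP, in electronic energy in the gas phase, moves the barrier, counted from the separated molecules, by 0.8 kcal/mol, which counts as about the same. Next, going from B3LYP-D3(BJ)/def2-SVP to PBE0-D3(BJ)/def2-TZVP//B3LYP-D3(BJ)/def2-SVP, in electronic energy in the gas phase, moves the barrier, counted from the separated molecules, by 0.3 kcal/mol, which counts as about the same. Finally, going from B3LYP-D3(BJ)/def2-SVP to ωB97X-D/def2-SVP//B3LYP-D3(BJ)/def2-SVP, in electronic energy in the gas phase, raises the barrier, counted from the separated molecules, by 4.1 kcal/mol.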